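`O=[C:5]1[CH:2]=[C:1](c2ccncc2)[C@@H:3]1F>>O=[C:5]=[CH:2]/[C:1](c1ccncc1)=[CH:3]\F`

`N#CC[C:1]1=[CH:2][C:5](=O)[C@H:3]1F>>N#CC/[C:1]([CH:2]=[C:5]=O)=[CH:3]/F`

The pair shown is made of two reactions of a single class: from left to right as drawn, an electrocyclic ring opening of a cyclobutenone to a vinylketene each time.

Same in the 4-pyridyl member and the cyanomethyl member: the left-hand side is a cyclobutenone, a four-membered ring of carbons, and the right-hand side is an open-chain vinylketene carrying a fluorine. The atom labels are shared too. On the left, C5 is the carbonyl carbon, C2 and C1 are the two ends of the ring double bond, and C3 carries the fluorine and is bonded to C5. On the right, the chain runs from the ketene oxygen through C5, C2 and C1 to C3. C5-C3 breaks, and the ring is open. C5-C2 rises to a double bond, and that gives the ketene unit. C1-C3 rises to a double bond, with the fluorine on its C3 end. C2-C1 drops to a single bond. The one changed group sits on C1. The 4-pyridyl member has a pyridine ring joined there through the carbon para to its nitrogen. The cyanomethyl member has a methylene carbon joined there, and that carbon bears the cyano group. On both sides the group stands on C1, itself an atom whose bonds change.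

Right-hand side less left-hand side, taken between the reactant and the product, each at its lowest located minimum: that is either member's reaction energy; the four numbers rest on the structures optimised at B3LYP-D3(BJ)/def2-SVP; gas phase and electronic energy are common to the four reaction energies; a difference of 1.0 kcal/mol or less is too close to call; above that, the lower reaction energy is the more negative or less positive one.

The 4-pyridyl member's reaction energy at B3LYP/def2-SVP amounts to -2.6 kcal/mol, the cyanomethyl member's to -6.5 kcal/mol, so that the cyanomethyl member lies 3.9 kcal/mol lower.

For the reaction energy at B3LYP-D3(BJ)/def2-SVP the calculation returns -3.7 kcal/mol for the 4-pyridyl member and -7.2 kcal/mol for the cyanomethyl member, so that the cyanomethyl member lies 3.5 kcal/mol lower.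

The difference, the cyanomethyl member's reaction energy less the 4-pyridyl member's, is what a formal exchange would cost or give: the cyanomethyl member's reaction forwards together with the 4-pyridyl member's backwards.

From B3LYP/def2-SVP to B3LYP-D3(BJ)/def2-SVP, -1.1 kcal/mol is the shift of the 4-pyridyl member's reaction energy and -0.7 kcal/mol that of the cyanomethyl member's; the difference reads -3.9 kcal/mol at B3LYP/def2-SVP and -3.5 kcal/mol at B3LYP-D3(BJ)/def2-SVP and so changes by 0.4 kcal/mol.

For this class the count runs over 350 pairs, which draw on 307 reactions: the median shift of a reaction energy is 0.6 kcal/mol in size, the median change of a difference 0.4 kcal/mol; eight in ten differences change by 0.8 kcal/mol or less; a lower member is named at B3LYP/def2-SVP in 253 pairs; at B3LYP-D3(BJ)/def2-SVP that member stays lower in 238, gives way in none, and the call is too close in 15; this pair was itself counted.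

Given a further pair from this class, no correction is applied: the difference at B3LYP/def2-SVP is taken over at B3LYP-D3(BJ)/def2-SVP, and eight times out of ten that misses by 0.8 kcal/mol or less; the ranking is kept in 238 of 253 ranked pairs; single reaction energies are shifted more, but less than twice as much: 0.6 kcal/mol against 0.4 kcal/mol in the median; whether either level is right in itself, these counts do not say.

This pair's own difference changes by 0.4 kcal/mol between the two settings, within the rule's 0.8 kcal/mol; and the cyanomethyl member keeps the lower reaction energy from B3LYP/def2-SVP to B3LYP-D3(BJ)/def2-SVP.

How often such an estimate holds was counted on some computed cases of the class; for further cases it may hold less often.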